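`F[C:4]([CH:5]=[CH2:9])=[CH2:6].O=C/[CH:2]=[CH:7]/C(F)(F)F`

Six atoms make up the ring in which the bonds change: C4, C5, C6 and C9 of the diene `C=CC(=C)F`, and C2 and C7 of the alkene `O=C/C=C/C(F)(F)F`. With labels, the two molecules are `F[C:4]([CH:5]=[CH2:9])=[CH2:6]` and `O=C/[CH:2]=[CH:7]/C(F)(F)F`.

The diene is a chain of four carbons, running C6, C4, C5, C9, with a double bond at each end. C6 and C9 are plain methylene ends, C5 carries one hydrogen, and C4 carries a fluorine atom. The diene's one substituent therefore stands on an inner carbon, right next to C6. In the alkene, C2 and C7 are the two carbons of the double bond, each with one hydrogen, and the alkene is drawn E. C2 bears an aldehyde group and C7 a trifluoromethyl group, so both groups sit directly on reacting atoms.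

C9-C7 forms at one end and C6-C2 forms at the other. The methylene end next to the fluorine-bearing carbon thus meets the carbon with the aldehyde group. In the same step, C7-C2 drops to a single bond, C4-C6 drops to a single bond, C9-C5 drops to a single bond, and C5-C4 rises to a double bond. The transition state is endo, with the diene s-cis.

The product `O=C[C@H:2]1[CH2:6][C:4](F)=[CH:5][CH2:9][C@@H:7]1C(F)(F)F` is a cyclohexene, and its ring runs C2, C6, C4, C5, C9, C7 and back to C2. The fluorine stays on C4, now at one end of the ring double bond, with C5 and its hydrogen at the other. C6 and C9 are ring methylene groups. The aldehyde group stays on C2 and the trifluoromethyl group on C7, on neighbouring ring carbons, and these two carbons are the drawn stereocentres. C6 stands between C2 and C4, one ring atom separating the aldehyde-bearing carbon from the fluorine-bearing carbon.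

A card of this reaction's class is counted over 49 reactions that we have computed ourselves, each with a path that joins its two ends; each is, as drawn, a Diels-Alder reaction; all of them are computed here along the path that puts the dienophile's carbonyl, cyano or nitro group endo (under the diene, towards its two inner carbons) and places the carbon that bears it 1,3 to the diene's substituted carbon on the new ring, and pair a 2-substituted open-chain diene with an (E)-1,2-disubstituted alkene. Energies are electronic energies at ωB97M-V/def2-TZVP//B3LYP-D3(BJ)/def2-SVP in the gas phase; a barrier counts from the separated molecules. The card's median barrier is 19.3 kcal/mol, and eight of ten of its barriers lie between 15.5 kcal/mol and 25.4 kcal/mol. The card's test on itself: each member is left out in turn and given the median of the others; the mean absolute error is 3.1 kcal/mol, and 37% of the estimates lie within two kcal/mol. Made without this reaction, the estimate is 19.3 kcal/mol. The barrier from the calculation itself is 14.9 kcal/mol. Against the card's middle eight tenths this barrier lies under the span's lower end. The estimate came out 4.4 kcal/mol too high, a miss larger than the card's mean error of 3.1 kcal/mol. At the saddle point, for C9-C7 eight of ten of the card's reactions have 2.07 Å to 2.22 Å, the card estimates 2.15 Å, and the calculation gives 2.13 Å; for C6-C2 eight of ten of the card's reactions have 2.24 Å to 2.47 Å, the card estimates 2.32 Å, and the calculation gives 2.45 Å. Judged by how far the bond changes have come, the transition state is early.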